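Begin with what sits where, because you can read that straight off the board. You have two molecules. In `CC[C:5]#[N+:6][N-:3]C` an ethyl group sits on C5 and a methyl group sits on N3, with N6 between them, and as drawn N6 carries the positive charge and N3 the negative one. In `CCO[C:4]#[CH:7]` an ethoxy group sits on C4, while C7 carries a hydrogen.

Which atoms can meet? C5 and N3 are the two ends of the one molecule, and C4 and C7 are the two ends of the other. Either pairing closes a five-membered ring, so you have a fork with two paths. On the substituted carbon at carbon path, `CC[C:5]#[N+:6][N-:3]C.CCO[C:4]#[CH:7]>>CCO[c:4]1[c:5](CC)[n:6][n:3](C)[cH:7]1`, C5-C4 forms and N3-C7 forms. The ethoxy and ethyl groups land on neighbouring ring carbons, and N3 with its methyl group ends up bonded to C7, the ring carbon that carries hydrogen. On the substituted carbon at nitrogen path, `CC[C:5]#[N+:6][N-:3]C.CCO[C:4]#[CH:7]>>CCO[c:4]1[n:3](C)[n:6][c:5](CC)[cH:7]1`, C5-C7 forms and N3-C4 forms. Now the ethoxy carbon C4 is bonded to N3, and C7 stands between C4 and the ethyl-bearing C5.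

Which pairing would you expect from the structures alone? The forecaster reasoned that the ethoxy oxygen would make C7 the nucleophilic end of its triple bond and C4 the electrophilic end. It reasoned that C5 would be the electrophilic end of the other molecule. The forecaster judged that the best matched pairing would be C7 with C5 and C4 with N3. It thought that the other pairing would join the two less reactive ends (a mistake, as that pairing joins C5 and C4, the two ends it had called electrophilic) and put the ethoxy and ethyl groups side by side in the ring. The forecaster expected that the substituted carbon at nitrogen path would have the lower barrier.

Now the calculation. The level is ωB97M-V/def2-TZVP//B3LYP-D3(BJ)/def2-SVP in the gas phase, the energies are given in electronic energy and a barrier is counted from the separated molecules, unless something else is named. The blind forecast that the substituted carbon at nitrogen path would have the lower barrier does not hold: the barrier in electronic energy above the separated molecules at ωB97M-V/def2-TZVP//B3LYP-D3(BJ)/def2-SVP in the gas phase on the substituted carbon at carbon path, 7.1 kcal/mol, and that on the substituted carbon at nitrogen path, 7.1 kcal/mol, are about the same.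

How far apart do the two paths lie? The barrier in electronic energy above the separated molecules at ωB97M-V/def2-TZVP//B3LYP-D3(BJ)/def2-SVP in the gas phase of the substituted carbon at nitrogen path and that of the substituted carbon at carbon path lie 0.0 kcal/mol apart, which counts as about the same. The substituted carbon at carbon path and the substituted carbon at nitrogen path lie too close to name a winner.

What can you read at the two transition states? You need two terms for that. By bond order is meant the Wiberg bond order in the IAO basis, by charge the IAO charge, at B3LYP-D3(BJ)/def2-SVP. Take the pair of new bonds that joins C5 to the ethoxy carbon. C5-C4 has covered 17% of the way to its product bond order at the transition state of the substituted carbon at carbon path, and N3-C7 has covered 13% of the way to its product bond order. C5-C4 and N3-C7 are about equally far along at the transition state of the substituted carbon at carbon path.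

Now the pair that joins the ends the opposite way round. C5-C7 has covered 14% of the way to its product bond order at the transition state of the substituted carbon at nitrogen path, and N3-C4 has covered 15% of the way to its product bond order. At the transition state of the substituted carbon at nitrogen path, N3-C4 and C5-C7 are about equally far along.

Where does each saddle point stand along its path? The transition state is early in both paths.

Next, the charges. Look at C4 and C7, where the ethoxy group and the hydrogen sit. You find 0.12 e on C4 at the transition state of the substituted carbon at carbon path and -0.34 e on C7. Beside these stand 0.14 e on C4 at the transition state of the substituted carbon at nitrogen path and -0.37 e on C7.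

And the ends of the other molecule? The two paths are about the same in the charge on C5 and the charge on N3, all at the transition state.

Now leave the saddle points and go on to the products, the two rings as drawn. Where does each one lie relative to the two starting molecules? The reaction energy in electronic energy between the separate, relaxed molecules of the two sides at ωB97M-V/def2-TZVP//B3LYP-D3(BJ)/def2-SVP in the gas phase on the substituted carbon at nitrogen path, -120.6 kcal/mol, is lower than that on the substituted carbon at carbon path, -115.5 kcal/mol.

Come back to the barriers. The barrier in electronic energy above the separated molecules at B3LYP-D3(BJ)/def2-SVP in the gas phase on the substituted carbon at carbon path, 3.9 kcal/mol, and that on the substituted carbon at nitrogen path, 4.4 kcal/mol, are about the same.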